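`CC[N-:5]/[N+:3](C)=[N:9]/C.Cl[C:6]#[CH:4]`

I look at the atoms that will react. N5 carries the ethyl group and the formal negative charge. Its neighbour N3 carries a methyl group and the formal positive charge. N9 carries the other methyl group and is drawn with a double bond to N3. So this chain of three nitrogens has an alkyl group on every atom. The partner is small. C6 bears the chlorine, C4 bears the hydrogen, and a triple bond joins them. Here is the whole step as drawn: `CC[N-:5]/[N+:3](C)=[N:9]/C.Cl[C:6]#[CH:4]>>CC[N:5]1[N:3](C)[N:9](C)[C:6](Cl)=[CH:4]1`.

The step drawn here, read from left to right, is a 1,3-dipolar cycloaddition of an azimine to an alkyne.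

Now I go through the changes. N9-C6 forms. N5-C4 forms. That makes two new bonds. N9-N3 drops to a single bond. C6-C4 drops to a double bond. The chlorine stays on C6 and the hydrogen stays on C4. The atoms N5, N3, N9, C6 and C4 end up in one ring, and the product is drawn with no formal charges. At the transition state the reacting atoms form a ring of five atoms.

So what do I call the barrier of this step? I have one saddle point, and I can quote several numbers for it. What is the number in the convention I choose? What happens to it when I keep the structures and change only the level? Which way does each level move it, and how far? And where does the step lead?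

I fix the convention now: barriers are counted from the separated molecules; unless something else is named they are given in electronic energy, in the gas phase, at ωB97M-V/def2-TZVP//B3LYP-D3(BJ)/def2-SVP. On that count, the step has a barrier of 16.6 kcal/mol in electronic energy above the separated molecules at ωB97M-V/def2-TZVP//B3LYP-D3(BJ)/def2-SVP in the gas phase.

Next I keep the structures and vary the level. Keeping the structures of the saddle point and of the minima on both sides as B3LYP-D3(BJ)/def2-SVP gave them, the barrier in electronic energy above the separated molecules in the gas phase is 12.1 kcal/mol at B3LYP-D3(BJ)/def2-SVP, 10.8 kcal/mol at B3LYP-D3(BJ)/6-31G(d), 17.2 kcal/mol at M06-2X/def2-TZVP, 17.1 kcal/mol at ωB97X-D/6-311+G(d,p) and 16.6 kcal/mol at ωB97M-V/def2-TZVP.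

I measure these against the level that produced the geometries, and I take the three shifts one at a time. For the first one, going from B3LYP-D3(BJ)/def2-SVP to B3LYP-D3(BJ)/6-31G(d)//B3LYP-D3(BJ)/def2-SVP, in electronic energy in the gas phase, lowers the barrier, counted from the separated molecules, by 1.3 kcal/mol. For the second one, going from B3LYP-D3(BJ)/def2-SVP to M06-2X/def2-TZVP//B3LYP-D3(BJ)/def2-SVP, in electronic energy in the gas phase, raises the barrier, counted from the separated molecules, by 5.1 kcal/mol. For the third one, going from B3LYP-D3(BJ)/def2-SVP to ωB97X-D/6-311+G(d,p)//B3LYP-D3(BJ)/def2-SVP, in electronic energy in the gas phase, raises the barrier, counted from the separated molecules, by 5.0 kcal/mol.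

I turn to the end of the path, the closed ring. The step shows a -49.1 kcal/mol reaction energy in electronic energy between the minima at the two ends of the path at B3LYP-D3(BJ)/def2-SVP in the gas phase. It also shows a -50.7 kcal/mol reaction energy in electronic energy between the minima at the two ends of the path at ωB97M-V/def2-TZVP//B3LYP-D3(BJ)/def2-SVP in the gas phase.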